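Which bonds does the step `[CH2:7]=[NH+:3][CH2-:1].Fc1c(F)c(F)c([C:6]#[CH:8])c(F)c1F>>Fc1c(F)c(F)c([C:6]2=[CH:8][CH2:7][NH:3][CH2:1]2)c(F)c1F` make and break, and what stands at its reacting atoms on each side?

As drawn, from left to right, this step is a 1,3-dipolar cycloaddition of an azomethine ylide to an alkyne.

C7-C8 and C1-C6 are the two bonds to be made. None of the bonds of the reactants is gone outright in the drawing: C7-N3 drops to a single bond, and C8-C6, drawn triple in the alkyne, is drawn double in the product.

The ylide is a chain of three heavy atoms, C7, N3 and C1. C7 is a methylene carbon doubly bonded to N3. N3 carries one hydrogen and the formal positive charge. C1 is a methylene carbon singly bonded to N3, and it carries the formal negative charge, which leaves the molecule neutral overall.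

The alkyne is pentafluorophenylacetylene. C8 is its terminal carbon and carries one hydrogen, and C6 carries a benzene ring with fluorine on each of the five remaining ring positions. Of these two alkyne carbons, C6, the one with the ring, takes C1, and C8, the one with the hydrogen, takes C7.

The product is one neutral molecule with a ring of five atoms, in the order C6, C8, C7, N3, C1, and the ring's double bond lies between C6 and C8. N3 is an uncharged ring amine nitrogen bonded to the two methylene carbons C7 and C1.

All energies are electronic energies in the gas phase; each reaction energy is taken between the separate, relaxed molecules of the two sides; one set of geometries, optimised at B3LYP-D3(BJ)/def2-SVP, serves both levels.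

For this step the calculation gives a reaction energy of -85.0 kcal/mol at M06-2X/def2-TZVP and of -88.8 kcal/mol at ωB97M-V/def2-TZVP: the reaction energy shifts by -3.8 kcal/mol.

Over 482 counted steps of this class, the median shift is -5.5 kcal/mol and eight of ten fall between -6.7 kcal/mol and -4.3 kcal/mol; among those counted, this step lies over that span.

Given a further step of the class, the class's rule gives its reaction energy at ωB97M-V/def2-TZVP as the one at M06-2X/def2-TZVP less 5.5 kcal/mol, with a margin of 1.2 kcal/mol, as far as that span reaches from the median; what the margin covers is the shift's spread among the counted steps, not the error of either level.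

Applied to this step, the rule turns -85.0 kcal/mol into -90.5 kcal/mol (less 5.5 kcal/mol), against -88.8 kcal/mol at ωB97M-V/def2-TZVP, 1.7 kcal/mol away, outside the margin.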